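Notes to self on this step, as drawn: `[CH:8]#[N+:3][NH-:1].CC(C)(C)OC[C:9]#[CH:7]>>CC(C)(C)OC[c:9]1[nH:1][n:3][cH:8][cH:7]1`.

On seeing these structures the forecaster thought at once of two new bonds closing a five-membered ring in a single step. As drawn, from left to right, this step is a 1,3-dipolar cycloaddition of a nitrile imine to an alkyne. Partner A is `[CH:8]#[N+:3][NH-:1]`, which bears N1, N3 and C8, and partner B is `[CH:7]#[C:9]COC(C)(C)C`, which bears C7 and C9.

Reading the drawing before anything else: in partner A, C8 carries one hydrogen and is tied to N3 by a triple bond, and N3 is tied to N1 by a single bond. N3 bears the formal plus charge, and N1 bears the formal minus charge along with its hydrogen. In partner B, C7 is the bare end of the triple bond, with one hydrogen, while C9 carries a methylene group linked through an ether oxygen to a tert-butyl group. The labels pair the ends: C8-C7 forms and N1-C9 forms. These two bonds join N1, N3, C8, C7 and C9 into one ring of five atoms, with the side chain staying on C9 and the hydrogen staying on N1.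

The forecaster reasoned that closing this ring would be strongly exothermic. It concluded that the transition state should sit early, with both forming bonds still long and both distances still far from their ring values. On distances, the forecaster pictured C8 as the more reactive end of the dipole. It thought C7 would be the more accessible end of the alkyne. It expected C8-C7 to be the shorter of the two forming distances, and it expected the substituent on C9 to stretch N1-C9 further.

For the energy, the forecaster judged that the alkoxymethyl group on C9 would polarize the alkyne only weakly. It reasoned that any preference between the two alkyne ends should then be small. Setting the nitrogen end beside the substituted carbon would be the somewhat less comfortable arrangement. The forecaster expected that arrangement to put the barrier a little above that of the parent dipole with a bare alkyne.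

Time to open the calculation, energies to begin with. Unless something else is named, an energy here is an electronic energy at B3LYP-D3(BJ)/def2-TZVP on geometries from B3LYP-D3(BJ)/def2-SVP in the gas phase and a barrier is counted from the separated molecules. The overall balance of the step comes to a reaction energy of -105.2 kcal/mol between the separate, relaxed molecules of the two sides, in electronic energy at B3LYP-D3(BJ)/def2-TZVP//B3LYP-D3(BJ)/def2-SVP in the gas phase. The path runs in one stage.

Now the orbitals of the two molecules. Partner A brings the HOMO of partner A at -6.5 eV at B3LYP-D3(BJ)/def2-SVP and the LUMO of partner A at -0.7 eV at B3LYP-D3(BJ)/def2-SVP. Partner B brings the HOMO of partner B at -7.2 eV at B3LYP-D3(BJ)/def2-SVP and the LUMO of partner B at 0.7 eV at B3LYP-D3(BJ)/def2-SVP. Which pairing has the narrower gap? The gap from the HOMO of partner B to the LUMO of partner A at B3LYP-D3(BJ)/def2-SVP, 6.5 eV, is smaller than the gap from the HOMO of partner A to the LUMO of partner B at B3LYP-D3(BJ)/def2-SVP, 7.2 eV.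

What does the reshaping cost? The electronic distortion energy of partner A at B3LYP-D3(BJ)/def2-SVP in the gas phase, 9.9 kcal/mol, is larger than that of partner B, 4.7 kcal/mol. Once reshaped, the two partners meet with an electronic interaction energy of -10.2 kcal/mol between the two distorted partners at the transition state at B3LYP-D3(BJ)/def2-SVP in the gas phase.

Now the height of the climb. One figure for it is a barrier of 4.3 kcal/mol above the separated molecules, in electronic energy at B3LYP-D3(BJ)/def2-SVP in the gas phase. The figure to keep in these notes is a barrier of 6.4 kcal/mol above the separated molecules, in electronic energy at B3LYP-D3(BJ)/def2-TZVP//B3LYP-D3(BJ)/def2-SVP in the gas phase. The blind forecast of 11.0 kcal/mol for the barrier in electronic energy above the separated molecules at B3LYP-D3(BJ)/def2-TZVP//B3LYP-D3(BJ)/def2-SVP in the gas phase lies 4.6 kcal/mol over the calculated value.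

Next comes the geometry, one forming bond at a time. Start with the carbon-carbon contact, which shows a C8-C7 distance of 2.29 Å at the transition state. The forecast of 2.20 Å for C8-C7 is 0.09 Å shorter than the calculated value and counts as a hit. Ring closure ends with a C8-C7 distance of 1.42 Å at the product end of the path. Then the nitrogen-carbon contact, which shows an N1-C9 distance of 2.49 Å at the transition state. The forecast of 2.50 Å for N1-C9 is 0.01 Å longer than the calculated value and counts as a hit. The finished ring has an N1-C9 distance of 1.36 Å at the product end of the path.

For the look of the transition state, bond orders are the tool, and charges are IAO charges and bond orders are Wiberg bond orders in the IAO basis, at B3LYP-D3(BJ)/def2-SVP. The forming bonds come in with a C8-C7 bond order of 0.24 at the transition state and an N1-C9 bond order of 0.17. The framework of partner A keeps an N3-N1 bond order of 1.49 and a C8-N3 bond order of 2.13. In partner B the alkyne carbons share a C7-C9 bond order of 2.64. C8-C7 has made 18% of its change in bond order, and N1-C9 has made 13% of its change in bond order. On average the two forming bonds stand at 16% of their change in bond order, with a synchronicity of 0.85 at the transition state. The blind forecast that the transition state would be early holds: this is an early transition state.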